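Question: for the step `O=C(/[CH:7]=[CH:8]/c1c([nH]c(n([C@@H]2O[C@H](CO)[C@H]([C@@H]2O)O)c1)=O)=O)OCC.[cH:3]1[cH:5][cH:9]o[cH:2]1>>OC[C@H]1O[C@@H](n2cc(c(=O)[nH]c2=O)[C@@H:8]2[C@H:7]([C@@H:9]3[CH:5]=[CH:3][C@H:2]2O3)C(=O)OCC)[C@@H](O)[C@@H]1O`, which bonds change, how far have they changed at the saddle point, and how high does the barrier lie?

C8-C2 and C7-C9 have to be made, and the drawing shows no bond that breaks outright. C7-C8 becomes a single bond. In the furan, C2-C3 and C5-C9 drop to single bonds, and C3-C5 becomes a double bond. C2 and C9 are the ring carbons next to the furan oxygen, while C3 and C5 lie between them. The furan oxygen stays bonded to C2 and C9 in the product.

Now the groups on the reacting atoms. C7 carries the ethyl ester group. C8 carries a six-membered ring with two ring nitrogens and two carbonyl groups, and one of those nitrogens bears a five-membered sugar ring. C2 meets C8, the alkene carbon with the ring, and C9 meets C7, the alkene carbon with the ester. The ring closed in the product has six carbon atoms, and the furan oxygen bridges it. In that ring, C3 and C5 share the double bond, and C7, C8, C2 and C9 each bear one hydrogen.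

This is a Diels-Alder reaction.

C7 and C8 bear different groups. Are C8-C2 and C7-C9 equally long at the saddle point, or is one of them shorter? How far have the bonds of the alkene and the furan changed there? Which partner gives electrons? Behind the coordinates and energies stands a neural network potential, OrbMol v2. The potential approximates ωB97M-V/def2-TZVPD. Energies and geometries both carry a correction from a small network trained on similar steps at the potential's target DFT level.

C8-C2 at the transition state, 2.04 Å, is shorter than C7-C9, 2.18 Å. GFN2-xTB supplied the Wiberg bond orders and the charges. The forming bonds carry C8-C2 with a bond order of 0.42 in the transition structure and C7-C9 with a bond order of 0.32. The alkene link of the substrate has C7-C8 with a bond order of 1.38. Around the furan ring the calculation returns C2-C3 with a bond order of 1.27, C3-C5 with a bond order of 1.56 and C5-C9 with a bond order of 1.31.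

On the question of electrons, the furan has given up electron density at the saddle point, and the substrate has taken up electron density at the transition state.

What do the new bonds measure once made? The computed structure shows C8-C2 of length 1.57 Å at the product end of the path and a C7-C9 distance of 1.57 Å at the product end of the path.

Now the energies: barriers are counted from the partners' complex, in gas-phase electronic energy.

How high is the step? The reactants face an activation barrier of 25.4 kcal/mol. And how do the two sides compare? The step comes out with a -5.3 kcal/mol reaction energy from start to end of the path. Just one starting arrangement and conformer of the partners was followed. The carbonyl group on the alkene lies away from the diene (exo), and the other approach is not told here.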